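`C[C:3](C#N)=[N+:8]=[N-:1].N#C[C:2]#[CH:7]>>C[C@@:3]1(C#N)[N:8]=[N:1][C:2](C#N)=[CH:7]1`

`C[C:3](c1ccccc1)=[N+:8]=[N-:1].N#C[C:2]#[CH:7]>>C[C@@:3]1(c2ccccc2)[N:8]=[N:1][C:2](C#N)=[CH:7]1`

The pair shown is made of two reactions of a single class: from left to right as drawn, a 1,3-dipolar cycloaddition of a diazo compound to an alkyne each time.

Both reactions share one alkyne partner: its carbon-carbon triple bond runs between C2 and C7, with a cyano group on C2 and a hydrogen on C7. Both also share a diazo unit on the left-hand side, in which C3 is doubly bonded to N8 and N8 is doubly bonded to N1; C3 carries a methyl group, N8 a formal positive charge and N1 a formal negative charge. The right-hand side of each reaction is a single neutral molecule with a five-membered ring of C3, N8, N1, C2 and C7. Two bonds stand there that the left-hand side lacks: C3-C7 forms and N1-C2 forms. No pair of atoms bonded on the left-hand side is separated on the right-hand side. C3-N8 drops to a single bond, C7-C2 is a double bond on the right-hand side, and the formal charges on N8 and N1 are gone. The one group that is changed stands on C3, an atom whose bonds change: a cyano group in the cyano member, a phenyl ring in the phenyl member. On the left-hand side C3 is the diazo carbon; on the right-hand side it is a ring carbon bonded to N8 and C7, holding this group and the methyl group.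

The four numbers rest on the structures optimised at B3LYP-D3(BJ)/def2-SVP, on which the harmonic frequencies are computed at the same level; the reaction energies compared come from the single level B3LYP-D3(BJ)/def2-SVP, for the gas phase; one definition serves both members: right-hand side less left-hand side, taken between the separate, relaxed molecules of the two sides; lower means further towards the negative; at 1.0 kcal/mol or less apart, two reaction energies are too close to call; free energy is meant at 298.15 K, with each molecule as an ideal gas at 1 atm; both reactions join two molecules into one; the entropy lost with the free motion of two molecules enters only the free energy, with a plus sign. In electronic energy the cyano member shows a reaction energy of -43.2 kcal/mol, the phenyl member one of -46.9 kcal/mol: a difference of 3.7 kcal/mol, and the phenyl member lies lower. In free energy, -27.0 kcal/mol is computed as the reaction energy of the cyano member, -31.2 kcal/mol as that of the phenyl member: the phenyl member is lower in reaction energy by 4.2 kcal/mol. The difference, the phenyl member's reaction energy less the cyano member's, is itself a reaction energy: that of a formal exchange, the phenyl member's reaction run forwards and the cyano member's run backwards. Between electronic energy and free energy the shifts in reaction energy are +16.2 kcal/mol for the cyano member, +15.7 kcal/mol for the phenyl member; the difference reads -3.7 kcal/mol in electronic energy and -4.2 kcal/mol in free energy and so changes by 0.5 kcal/mol. For this class the count runs over 329 pairs, which draw on 315 reactions: by size, reaction energies shift by 17.5 kcal/mol in the median and differences change by 0.5 kcal/mol; eight in ten differences change by no more than 1.3 kcal/mol; ranking is possible in electronic energy for 261 pairs: in free energy the ranking comes out the same in 231, opposite in none, too close to call in 30; that count includes this pair. For one more pair from the class, take the difference as it stands in electronic energy and use that value in free energy: eight pairs out of ten stay within 1.3 kcal/mol; the lower member stays the lower in 231 of 261 pairs that can be ranked; one reaction energy alone shifts by 17.5 kcal/mol in the median, at least double the 0.5 kcal/mol of a difference; whether the harmonic treatment is right in itself, these counts do not say. This pair's own difference changes by 0.5 kcal/mol between the two settings, within the rule's 1.3 kcal/mol; the phenyl member stays the lower member, in electronic energy and in free energy.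

How often such an estimate holds was counted on some computed cases of the class; for further cases it may hold less often.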